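I start from the drawing. `CO[C:7](=[CH2:6])[CH-:4][N+:8](c1ccc(C)cc1)=[CH2:9]>>CO[C:7]1=[CH:4][N:8](c2ccc(C)cc2)[CH2:9][CH2:6]1`

One bond has to be made: C9-C6 forms. No bond breaks as drawn. The drawn double bonds move as well. C4-C7 rises to a double bond. N8-C9 drops to a single bond. C7-C6 drops to a single bond.

Now I read the two ends. In the reactant, C4 carries a formal negative charge and N8 a formal positive charge. The product carries neither charge. C6 is a methylene end, and so is C9. C4 bears one hydrogen on both sides of the arrow. The methoxy group stands on C7, and the methylphenyl ring stands on N8. The open chain runs from C6 through C7, C4 and N8 to C9, so joining its two ends closes a ring. The product holds a five-membered ring.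

As drawn, from left to right, this step is a 1,5-electrocyclisation of a C-vinyl azomethine ylide.

I have one saddle point to reach, and I put down what is open. How high is it? From which starting point do I count it? How far does the number move when I change the level on the same structures? Where does the path end? I take these in turn.

I need an energy now. I fix my terms at once: what follows is electronic energy at ωB97M-V/def2-TZVP on geometries from B3LYP-D3(BJ)/def2-SVP in the gas phase, with each barrier counted from the reactant at its lowest located minimum, wherever nothing else is named.

For C9-C6, the calculation gives a 9.2 kcal/mol barrier above the reactant at its lowest located minimum, in electronic energy at ωB97M-V/def2-TZVP//B3LYP-D3(BJ)/def2-SVP in the gas phase.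

Is that the one place to count from? The path has a minimum of its own at the reactant end. The same saddle point also stands as a 7.2 kcal/mol barrier above the minimum at the reactant end of the path, in electronic energy at ωB97M-V/def2-TZVP//B3LYP-D3(BJ)/def2-SVP in the gas phase. I now hold two numbers for one saddle point, and I keep each with its own zero.

Next I keep the structures and change the level. Level after level on the same structures (the saddle point and the minima on both sides, from B3LYP-D3(BJ)/def2-SVP), the barrier in electronic energy above the reactant at its lowest located minimum in the gas phase reads 10.3 kcal/mol at B3LYP-D3(BJ)/def2-SVP, 10.7 kcal/mol at M06-2X/6-311+G(d,p), 9.6 kcal/mol at PBE0-D3(BJ)/def2-SVP, 10.1 kcal/mol at ωB97X-D/6-311+G(d,p) and 9.2 kcal/mol at ωB97M-V/def2-TZVP.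

I set each one against the level that made the geometries, one at a time. From B3LYP-D3(BJ)/def2-SVP to M06-2X/6-311+G(d,p)//B3LYP-D3(BJ)/def2-SVP the barrier, counted from the reactant at its lowest located minimum, moves by 0.4 kcal/mol: the two values count as about the same; both barriers are in electronic energy in the gas phase. Next, from B3LYP-D3(BJ)/def2-SVP to PBE0-D3(BJ)/def2-SVP//B3LYP-D3(BJ)/def2-SVP the barrier, counted from the reactant at its lowest located minimum, moves by 0.7 kcal/mol: the two values count as about the same; both barriers are in electronic energy in the gas phase. Then, from B3LYP-D3(BJ)/def2-SVP to ωB97X-D/6-311+G(d,p)//B3LYP-D3(BJ)/def2-SVP the barrier, counted from the reactant at its lowest located minimum, moves by 0.2 kcal/mol: the two values count as about the same; both barriers are in electronic energy in the gas phase.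

I turn to the far end of the path, where the ring stands closed.

The closure has a reaction energy that comes to -44.2 kcal/mol between the minima at the two ends of the path, in electronic energy at B3LYP-D3(BJ)/def2-SVP in the gas phase.

The closure shows a reaction energy that comes to -47.9 kcal/mol between the minima at the two ends of the path, in electronic energy at ωB97M-V/def2-TZVP//B3LYP-D3(BJ)/def2-SVP in the gas phase.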